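`[CH:8]#[N+:6][NH-:2].Fc1c(F)c(F)c([C:4]#[CH:5])c(F)c1F>>Fc1c(F)c(F)c(-[c:4]2[cH:8][n:6][nH:2][cH:5]2)c(F)c1F`

`[CH:8]#[N+:6][NH-:2].c1cc([C:4]#[CH:5])co1>>c1cc(-[c:4]2[cH:8][n:6][nH:2][cH:5]2)co1`

Each of the two reactions drawn here, read from left to right, is a 1,3-dipolar cycloaddition of a nitrile imine to an alkyne.

Same in both, the pentafluorophenyl member and the 3-furyl member: the nitrile imine `[CH:8]#[N+:6][NH-:2]`, a chain of three heavy atoms, C8, N6 and N2. C8 carries one hydrogen and a triple bond to N6; N6 has the formal plus charge; N2 has the formal minus charge and one hydrogen. The partner in each member is a terminal alkyne, with C4 triple-bonded to C5, a hydrogen on C5 and the varied group on C4.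

Two bonds form in both reactions: C8-C4 and N2-C5. As drawn, neither reaction breaks a bond outright. The C8-N6 and C4-C5 triple bonds of the starting molecules end up as bonds of a new ring, and N2 stays attached to N6. That ring has five atoms: C4, C8, N6, N2 and C5.

The one change is the group on C4. In the pentafluorophenyl member it is a benzene ring with fluorine on all five carbons other than the one attached to C4. In the 3-furyl member it is a furan ring of four carbons and one oxygen, attached through a carbon that is not bonded to the oxygen. Either way the group sits directly on C4, an atom of the new bond C8-C4, and C5 carries no group.

The pentafluorophenyl member gives `Fc1c(F)c(F)c(-[c:4]2[cH:8][n:6][nH:2][cH:5]2)c(F)c1F` and the 3-furyl member gives `c1cc(-[c:4]2[cH:8][n:6][nH:2][cH:5]2)co1`. Both products are pyrazoles, with a hydrogen on each of N2, C8 and C5, and the group on C4.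

A gap is called only where it is larger than 1.0 kcal/mol; both media use one set of geometries, optimised in the gas phase; the zero of both barriers is the separated molecules; the barriers are given in electronic energy, all of them at B3LYP-D3(BJ)/def2-SVP.

In the gas phase the calculation gives 5.2 kcal/mol for the pentafluorophenyl member and 8.1 kcal/mol for the 3-furyl member; between the two lies a gap of 2.9 kcal/mol, the pentafluorophenyl member being the lower.

In a conductor-like polarizable continuum model of acetonitrile the barrier is 7.4 kcal/mol for the pentafluorophenyl member and 9.9 kcal/mol for the 3-furyl member: the two lie 2.5 kcal/mol apart, and the pentafluorophenyl member has the lower barrier.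

Set against the gas phase, the conductor-like model of acetonitrile moves the pentafluorophenyl member's barrier by +2.2 kcal/mol and the 3-furyl member's by +1.8 kcal/mol; with its sign, as the 3-furyl member's barrier less the pentafluorophenyl member's, the gap reads +2.9 kcal/mol and then +2.5 kcal/mol: a move of 0.4 kcal/mol.

Taking the counted pairs of the class together, 107 pairs of 111 reactions, 2.2 kcal/mol is the median size of a barrier's move and 0.3 kcal/mol that of a gap's; eight of ten gaps move by 0.8 kcal/mol or less; taken over the 50 pairs whose gap is called in the gas phase: the same order in the conductor-like model of acetonitrile in 43, the other order in none, too close to call in 7; this pair is one of those counted.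

As for a further pair of this class, the estimate of the gap in the conductor-like model of acetonitrile is the gap in the gas phase, to within 0.8 kcal/mol in eight cases of ten; against a gap's 0.3 kcal/mol, a barrier's own median move is 2.2 kcal/mol: twice as much or more; the 0.8 kcal/mol comes from the spread of the gaps' moves and says nothing of the error of the continuum model.

The gap of this pair moves by 0.4 kcal/mol, which lies within the 0.8 kcal/mol that covers eight cases of ten; and the order stands: the lower barrier is the pentafluorophenyl member's in the gas phase and in the conductor-like model of acetonitrile.

How often such an estimate holds was counted on some computed cases of the class; for further cases it may hold less often.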